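`O=c1o[cH:8][c:4](-c2ccccc2)[cH:1][cH:3]1.FC(F)[C:9]#[CH:7]`

Which bonds have to be made and which broken among C3, C9, C8 and C7? The reaction as drawn is `O=c1o[cH:8][c:4](-c2ccccc2)[cH:1][cH:3]1.FC(F)[C:9]#[CH:7]>>O=C1O[C@@H:8]2[C:4](c3ccccc3)=[CH:1][C@H:3]1[C:9](C(F)F)=[CH:7]2`.

The step drawn here, read from left to right, is a Diels-Alder reaction of a 2-pyrone with an alkyne.

What are the two molecules on the left? One is the pyrone, a six-membered ring made up of the ring oxygen, a carbonyl carbon, and C3, C1, C4 and C8. C8 is bonded to the ring oxygen and C3 to the carbonyl carbon. The ring's double bonds lie at C3-C1 and C4-C8, and C1-C4 is a single bond. The other molecule is a terminal alkyne, with C9-C7 as its triple bond.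

Which bonds are new on the right? C3-C9 forms, and C8-C7 forms. Each joins one end of the pyrone's carbon chain to one alkyne carbon.

Which bonds are gone? No bond breaks outright. C3-C1 drops to a single bond, C4-C8 drops to a single bond, and C1-C4 rises to a double bond. C9-C7 is a double bond on the right.

What sits at the reacting atoms? C3 and C8 each bear a hydrogen, C7 bears a hydrogen, and C9 bears the difluoromethyl group. The phenyl group stands on C4, the neighbour of C8.

What is the product? It is a single bridged molecule with C3 and C8 as bridgeheads. Three bridges of two atoms each link them: C1 and C4, C9 and C7, and the carbonyl carbon with the oxygen, which make up a cyclic ester.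

One set of geometries, optimised at B3LYP-D3(BJ)/def2-SVP, serves both levels; the energies are electronic, in the gas phase; each reaction energy is taken between the separate, relaxed molecules of the two sides. From B3LYP-D3(BJ)/def2-SVP to B3LYP-D3(BJ)/def2-TZVP this step's reaction energy goes from -44.8 kcal/mol to -37.6 kcal/mol: a shift of +7.2 kcal/mol. For this class (389 counted steps), the median shift is +7.0 kcal/mol and eight of ten fall between +6.3 kcal/mol and +8.0 kcal/mol; among those counted, this step lies inside that span. Given a further step of the class, the reaction energy at B3LYP-D3(BJ)/def2-TZVP is estimated as the one at B3LYP-D3(BJ)/def2-SVP plus 7.0 kcal/mol; 1.0 kcal/mol is the margin, that span's farthest reach from its median; the margin tells how well the one level can stand in for the other in this class, not how accurate either is. This step by the rule: -44.8 kcal/mol plus 7.0 kcal/mol comes to -37.8 kcal/mol, against -37.6 kcal/mol at B3LYP-D3(BJ)/def2-TZVP; the difference, 0.2 kcal/mol, is inside the margin. On the same geometries the more reliable ωB97M-V/def2-TZVP gives this step a reaction energy of -46.2 kcal/mol.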